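The forecaster could see two structures and the bonds that change between them, and it could see no number of the calculation. The reaction as drawn runs `COc1ccc(/[CH:7]=[N+:8](/C)[O-:3])cc1.C[C:9]#[C:4]Br>>COc1ccc([C@@H:7]2[N:8](C)[O:3][C:9](C)=[C:4]2Br)cc1`.

As drawn, from left to right, this step is a 1,3-dipolar cycloaddition of a nitrone to an alkyne.

Partner A is `COc1ccc(/[CH:7]=[N+:8](/C)[O-:3])cc1`, which bears O3, C7 and N8, and partner B is `C[C:9]#[C:4]Br`, which bears C4 and C9. In partner A, C7 carries the para-methoxyphenyl ring and a double bond to N8, and N8 bears a methyl group and O3. N8 has the formal positive charge and O3 the formal negative one. In partner B, C4 bears a bromine atom and C9 a methyl group, with a triple bond between the two carbons. Two bonds form, C7-C4 and O3-C9, and a ring of five atoms closes in the product. C7-N8 drops to a single bond, and the ring keeps a double bond between C4 and C9.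

How long should the two new bonds be at the transition state? The forecaster mistakenly reasoned that the para-methoxyphenyl group would make C7 the nucleophilic end of the nitrone, when that end is in fact the oxygen, O3. It reasoned that the bromine atom would make C4 the more electrophilic end of the alkyne, which is probably mistaken too, as that end is more likely C9. The forecaster concluded that C7-C4 would be the more advanced bond and the shorter of the two. The forecaster reasoned that O3-C9 would stay longer.

How hard should the climb be? The forecaster argued that an alkyne would be a poor partner for a nitrone, since its linear geometry would have to bend considerably. It reasoned that neither bromine nor methyl would bring strong activation, and that the conjugation of the nitrone with its aryl ring would be partly sacrificed. The forecaster inferred a barrier in free energy above a weakly bound complex from these points.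

What should the transition state look like? The forecaster pictured moderate bond formation balanced against geometric reorganisation still to come. It concluded that the transition state would be central.

The height of the climb comes up for settling now. Unless something else is named, barriers are counted from the complex of the two partners and given in free energy (harmonic, 1 atm), in the gas phase, at ωB97M-V/def2-TZVP//B3LYP-D3(BJ)/def2-SVP. For this step the calculation gives a barrier of 23.7 kcal/mol above the complex of the two partners, in free energy (harmonic, 1 atm) at ωB97M-V/def2-TZVP//B3LYP-D3(BJ)/def2-SVP in the gas phase. The blind forecast of 25.0 kcal/mol for the barrier in free energy (harmonic, 1 atm) above the complex of the two partners at ωB97M-V/def2-TZVP//B3LYP-D3(BJ)/def2-SVP in the gas phase turned out 1.3 kcal/mol too high, which counts as a hit.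

The step as a whole carries a reaction energy that comes to -40.4 kcal/mol between the minima at the two ends of the path, in free energy (harmonic, 1 atm) at ωB97M-V/def2-TZVP//B3LYP-D3(BJ)/def2-SVP in the gas phase.

The new carbon-carbon bond is the next thing to settle. The optimised saddle point has a C7-C4 distance of 2.23 Å at the transition state. The forecast of 2.20 Å for C7-C4 turned out 0.03 Å too short, which counts as a hit. Then comes a C7-C4 distance of 1.51 Å at the product end of the path.

The carbon-oxygen bond is the other one that closes the ring. In the computed structure it shows an O3-C9 distance of 2.11 Å at the transition state. The forecast of 2.40 Å for O3-C9 turned out 0.29 Å too long. The guess that C7-C4 would be the shorter of the two new bonds at the transition state does not hold. Next comes an O3-C9 distance of 1.37 Å at the product end of the path.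

How much of each new bond exists at the saddle point? By bond order is meant the Wiberg bond order in the IAO basis, by charge the IAO charge, at B3LYP-D3(BJ)/def2-SVP. The calculation assigns a bond order of 0.30 for C7-C4 at the transition state and a bond order of 0.30 for O3-C9. C7-C4 has made 31% of its change in bond order, and O3-C9 has made 29% of its change in bond order.

What of the bonds already present in the two partners? At the same point the computed values are a bond order of 1.34 for C7-N8, a bond order of 2.40 for C4-C9 and a bond order of 1.20 for N8-O3.

How much charge passes between the partners? Partner A has given up 0.07 e of charge at the transition state, and partner B has taken up 0.07 e of charge at the transition state. On the atoms of the carbon-oxygen bond, the path begins with -0.53 e on O3 at the reactant end of the path and arrives at -0.44 e on O3 at the transition state. For the carbon of that pair it begins with -0.02 e on C9 at the reactant end of the path and arrives at 0.03 e on C9 at the transition state.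

The look of the transition state remains. Along the path the bonds change in one stage. The two forming bonds have made 30% of their change in bond order on average at the transition state. The blind forecast that the transition state would be central does not hold: the transition state is early.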